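What could the forecaster see? It could see the drawn structures and the bonds that change. It could see no number of the calculation. I start from the same place, with the step as drawn: `C[C:7]1=[N+:1]([O-:4])CCC1.COC(=O)OC[C:8]#[CH:3]>>COC(=O)OC[C:8]1=[CH:3][O:4][N:1]2CCC[C@:7]21C`.

As drawn, from left to right, this step is a 1,3-dipolar cycloaddition of a nitrone to an alkyne.

I name the players: partner A is `C[C:7]1=[N+:1]([O-:4])CCC1`, which bears N1, O4 and C7, and partner B is `[CH:3]#[C:8]COC(=O)OC`, which bears C3 and C8. I read partner A. It is a ring of five atoms, and N1 and C7 both belong to that ring. C7 carries a methyl group. N1 carries the formal plus charge, and O4, bonded to N1, carries the formal minus charge. Now partner B. C3 is the terminal carbon of the triple bond. C8 carries a methylene, and that methylene leads on to the carbonate group. I commit to the bonds. C7-C8 forms. O4-C3 forms. C7, N1, O4, C3 and C8 then make a new ring of five atoms.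

Now the forecast. The forecaster reasoned that the carbonate should act only as a mild substituent one methylene away from the triple bond. It reasoned that the alkyne should count as unactivated. It expected a penalty for that. It expected a second penalty for building a quaternary centre at C7. The forecaster reasoned that both penalties should come on top of an intrinsic barrier. It guessed one figure for that barrier. The forecaster reasoned that two sigma bonds forming from pi bonds should release a lot of energy. It expected an early transition state for that reason. It expected both forming bonds to be still long there. It guessed a length for each.

Now I turn to the calculation. I begin with the shape of the path. The path runs in one stage. The saddle point carries a single imaginary frequency of 409i cm-1. I ask what moves in that mode. C7-C8 makes up 54% of the stretching of the two forming bonds in the imaginary mode, and O4-C3 makes up 46% of the stretching of the two forming bonds in the imaginary mode.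

I want a yardstick for the lengths, so I go to the finished ring. It has C7-C8 measuring 1.52 Å at the product end of the path and O4-C3 measuring 1.36 Å. Back at the saddle point, I take the carbon-carbon bond. The optimised structure has C7-C8 measuring 2.29 Å at the transition state. The forecast of 2.20 Å for C7-C8 came out 0.09 Å too short, which counts as a hit. Now the carbon-oxygen bond. Here the calculation shows O4-C3 measuring 2.00 Å. The forecast of 2.35 Å for O4-C3 came out 0.35 Å too long.

Lengths are one ruler, and I want a second. By bond order is meant the Wiberg bond order in the IAO basis, by charge the IAO charge, at B3LYP-D3(BJ)/def2-SVP. The two new bonds show a C7-C8 bond order of 0.29 at the transition state and an O4-C3 bond order of 0.38. Inside the partners I note a C7-N1 bond order of 1.36, a C8-C3 bond order of 2.46 and an N1-O4 bond order of 1.21. How far have the new bonds come? C7-C8 stands at 30% of its change in bond order, and O4-C3 stands at 33% of its change in bond order. On average the two forming bonds stand at 32% of their change in bond order. The structure also has a synchronicity of 0.95 at the transition state. At the transition state, O4-C3 and C7-C8 are about equally far along. Where on the path does the saddle point stand? The blind forecast that the transition state would be early holds: this is an early transition state.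

Charges come next, and I read each atom beside itself. For the oxygen I set O4 with a charge of -0.55 e at the reactant end of the path beside O4 with a charge of -0.41 e at the transition state. Its carbon partner has C3 with a charge of -0.19 e at the reactant end of the path and C3 with a charge of -0.13 e at the transition state. On the other new bond I write down C7 with a charge of 0.08 e at the reactant end of the path and C7 with a charge of 0.13 e at the transition state. Its alkyne carbon has C8 with a charge of -0.07 e at the reactant end of the path and C8 with a charge of -0.16 e at the transition state.

Energy is the last question. I fix the convention before any figure: energies are given in electronic energy at ωB97M-V/def2-TZVP//B3LYP-D3(BJ)/def2-SVP in the gas phase and a barrier is counted from the separated molecules, unless something else is named. I take the whole step from the two partners to the ring, and I write down a -50.6 kcal/mol reaction energy at ωB97M-V/def2-TZVP//B3LYP-D3(BJ)/def2-SVP in the gas phase, in electronic energy, between the separate, relaxed molecules of the two sides.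

Then I look at the cost of reaching the saddle point. I split it by partner. Partner A pays 14.6 kcal/mol of electronic energy to distort partner A into its transition-state shape at B3LYP-D3(BJ)/def2-SVP in the gas phase. Partner B pays 13.2 kcal/mol of electronic energy to distort partner B into its transition-state shape at B3LYP-D3(BJ)/def2-SVP in the gas phase. Against those payments stands an electronic interaction energy of -22.3 kcal/mol between the two distorted partners at the transition state at B3LYP-D3(BJ)/def2-SVP in the gas phase.

Now the height of the climb itself. The calculation offers a 5.6 kcal/mol barrier at B3LYP-D3(BJ)/def2-SVP in the gas phase, in electronic energy, above the separated molecules. The figure I carry away is a 10.7 kcal/mol barrier at ωB97M-V/def2-TZVP//B3LYP-D3(BJ)/def2-SVP in the gas phase, in electronic energy, above the separated molecules. The blind forecast of 19.0 kcal/mol for the barrier in electronic energy above the separated molecules at ωB97M-V/def2-TZVP//B3LYP-D3(BJ)/def2-SVP in the gas phase came out 8.3 kcal/mol too high.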